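In `O=[C:5]=[C:9](Cl)Cl.CC[C:4]#[C:2]C1CCC1>>CC[C:4]1=[C:2](C2CCC2)[C:9](Cl)(Cl)[C:5]1=O`, two bonds have to be made: C9-C2 and C5-C4. No bond is drawn as broken. C9-C5 drops to a single bond. C4-C2, drawn as a triple bond on the left, is drawn as a double bond on the right.

As drawn, from left to right, this step is a [2+2] cycloaddition of a ketene with an alkyne to a cyclobutenone.

What does the product look like? The atoms C4, C2, C9 and C5 make up a four-membered ring. C5 carries the carbonyl oxygen and C9 carries the two chlorines. The cyclobutyl group stands on C2 and the ethyl group on C4.

Where do the structures of this path come from? The saddle point and the minima on both sides were optimised at B3LYP-D3(BJ)/def2-SVP. Every other level below is a single point on those structures.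

How high is the saddle point at the level of its own optimisation? The setting, unless another is named: electronic energy, B3LYP-D3(BJ)/def2-SVP, the gas phase, with a barrier measured from the complex of the two partners. For this step the calculation arrives at a 12.0 kcal/mol barrier in electronic energy above the complex of the two partners at B3LYP-D3(BJ)/def2-SVP in the gas phase. Beside it stands a reaction energy that comes to -54.2 kcal/mol in electronic energy between the minima at the two ends of the path at B3LYP-D3(BJ)/def2-SVP in the gas phase.

What does M06-2X/def2-TZVP give for these structures? The saddle point now carries a 15.7 kcal/mol barrier in electronic energy above the complex of the two partners at M06-2X/def2-TZVP//B3LYP-D3(BJ)/def2-SVP in the gas phase. The two ends of the step are separated by a reaction energy that comes to -49.8 kcal/mol in electronic energy between the minima at the two ends of the path at M06-2X/def2-TZVP//B3LYP-D3(BJ)/def2-SVP in the gas phase. How large is the shift in the barrier, and which way does it go? Set against B3LYP-D3(BJ)/def2-SVP, M06-2X/def2-TZVP//B3LYP-D3(BJ)/def2-SVP raises the barrier, counted from the complex of the two partners, by 3.7 kcal/mol; both barriers are in electronic energy in the gas phase.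

That leaves PBE0-D3(BJ)/def2-SVP, and the same questions can be put to it. What is the barrier here, and what is the reaction energy? The saddle point carries an 8.5 kcal/mol barrier in electronic energy above the complex of the two partners at PBE0-D3(BJ)/def2-SVP//B3LYP-D3(BJ)/def2-SVP in the gas phase. For the two ends of the step the calculation has a reaction energy that comes to -63.7 kcal/mol in electronic energy between the minima at the two ends of the path at PBE0-D3(BJ)/def2-SVP//B3LYP-D3(BJ)/def2-SVP in the gas phase. What is the shift in the barrier this time? Set against B3LYP-D3(BJ)/def2-SVP, PBE0-D3(BJ)/def2-SVP//B3LYP-D3(BJ)/def2-SVP lowers the barrier, counted from the complex of the two partners, by 3.5 kcal/mol; both barriers are in electronic energy in the gas phase.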